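`C[C:6](C)([CH:4]=O)/[CH:2]=[CH:5]\O`

Two methyl groups and a formyl group sit on C6, and C6 is also bonded to the alkene carbon C2, whose double-bond partner C5 bears a hydroxyl group, as the reaction shows: `C[C:6](C)([CH:4]=O)/[CH:2]=[CH:5]\O>>C[C:6](C)=[CH:2][CH:5](O)[CH:4]=O`. In this step a carbon-carbon bond forms, a carbon-carbon bond breaks, a carbon-carbon single bond becomes a double bond and a carbon-carbon double bond becomes a single bond; the steps of its class, steps that start from one molecule, taken from two public data sets and computed anew, all share this pattern of bonds between the same elements. Of a structure only the changing bonds, and which of them have an atom in common, decide on membership; 10 non-hydrogen atoms is the largest member's size. The reactant `C[C:6](C)([CH:4]=O)/[CH:2]=[CH:5]\O` is an enol that also carries an aldehyde. C6 bears no hydrogen, and all four of its bonds run to carbon. C2 and C5 bear one hydrogen each, and across their double bond the hydroxyl group and C6 are drawn cis. C4, the formyl carbon, bears one hydrogen and the carbonyl oxygen. C6 and C5 are the two ends of the three-carbon chain C6, C2, C5, with C2 at its centre. C4 is bonded to one end in the reactant and to the other in the product: C6-C4 breaks and C5-C4 forms. In the same step, C6-C2 rises to a double bond and C5-C2 drops to a single bond. At the saddle point the reacting atoms C4, C5, C2 and C6 form a ring of four atoms. In the product `C[C:6](C)=[CH:2][CH:5](O)[CH:4]=O`, C5 bears the hydroxyl group, one hydrogen and the formyl group, and C6 bears the two methyl groups beside its new double bond to C2. Both barriers count from the minimum at the reactant end of the path, at B3LYP-D3(BJ)/def2-SVP, with geometries and harmonic frequencies of that level, as an ideal gas at 298.15 K and 1 atm; in this class one molecule passes through the saddle point. To the electronic barrier are added the changes in zero-point energy and thermal enthalpy and the entropy term, which is minus the temperature times the change in entropy. The electronic barrier of this step, 54.3 kcal/mol, becomes 51.9 kcal/mol in free energy: the correction amounts to -2.4 kcal/mol. By itself the entropy term is -0.2 kcal/mol: on one molecule's way to the saddle point, translation and nearly all rotation stay as they were. Four in five of 812 counted steps of the class show a correction from -3.8 kcal/mol to -0.1 kcal/mol, median -2.1 kcal/mol; this step's correction lies inside that range. The rule to carry over: electronic barrier less 2.1 kcal/mol gives the barrier in free energy, within 2.0 kcal/mol for at least four in five counted steps. 54.3 kcal/mol less 2.1 kcal/mol leaves 52.2 kcal/mol; computed: 51.9 kcal/mol; the gap, 0.3 kcal/mol, lies inside the margin.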